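`c1ccc(O[C:1](/[CH:2]=[CH:5]\[CH:7]=[CH2:9])=[CH2:6])cc1>>c1ccc(O[C:1]2=[CH:2][CH:5]=[CH:7][CH2:9][CH2:6]2)cc1`

`C1COC([C:1](/[CH:2]=[CH:5]\[CH:7]=[CH2:9])=[CH2:6])O1>>C1COC([C:1]2=[CH:2][CH:5]=[CH:7][CH2:9][CH2:6]2)O1`

One class holds both reactions shown: taken from left to right as drawn, either one is a 6 pi electrocyclic ring closure.

What stays the same in both reactions is the set of six carbons that react. On the left-hand side they form an open chain, running C6, C1, C2, C5, C7, C9, with C1-C6, C5-C2 and C9-C7 drawn as double bonds and a methylene end at each of C6 and C9. On the right-hand side those six carbons form a six-membered ring. C9-C6 is the new bond, and it closes the ring. C1-C6, C5-C2 and C9-C7 each drop to a single bond. C2-C1 and C7-C5 each rise to a double bond.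

The changed group is the one on C1. In the phenoxy member, C1 carries an oxygen that bears a benzene ring. In the 1,3-dioxolan-2-yl member, C1 carries a saturated five-membered ring, attached through the carbon that stands between its two oxygens. On the left-hand side of each reaction, the group stands on a chain carbon whose bonds change, bonded to both C6 and C2. On the right-hand side it stands on that same atom, now a ring carbon next to C6, one end of the new bond.

A reaction energy is, for both members, the difference between the reactant and the product, each at its lowest located minimum, left-hand side subtracted from right-hand side; a difference of 1.0 kcal/mol or less is too close to call; above that, the lower reaction energy is the more negative or less positive one; the reaction energies compared are electronic ones, for the gas phase; the same structures, those optimised at B3LYP-D3(BJ)/def2-SVP, are used at both levels.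

At M06-2X/def2-TZVP, -20.2 kcal/mol is computed as the reaction energy of the phenoxy member, -22.1 kcal/mol as that of the 1,3-dioxolan-2-yl member; the difference comes to 1.9 kcal/mol, and the lower value belongs to the 1,3-dioxolan-2-yl member.

For the reaction energy at ωB97M-V/def2-TZVP the calculation returns -21.7 kcal/mol for the phenoxy member and -24.3 kcal/mol for the 1,3-dioxolan-2-yl member; the difference comes to 2.6 kcal/mol, and the lower value belongs to the 1,3-dioxolan-2-yl member.

Run the 1,3-dioxolan-2-yl member's reaction forwards and the phenoxy member's backwards, on paper: the energy of that exchange is the 1,3-dioxolan-2-yl member's reaction energy less the phenoxy member's.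

Between M06-2X/def2-TZVP and ωB97M-V/def2-TZVP the shifts in reaction energy are -1.5 kcal/mol for the phenoxy member, -2.2 kcal/mol for the 1,3-dioxolan-2-yl member; the difference reads -1.9 kcal/mol at M06-2X/def2-TZVP and -2.6 kcal/mol at ωB97M-V/def2-TZVP and so changes by 0.7 kcal/mol.

For 108 pairs from 88 reactions of the class, by size, reaction energies shift by 1.6 kcal/mol in the median and differences change by 0.3 kcal/mol; eight in ten differences change by no more than 0.5 kcal/mol; 57 pairs can be ranked at M06-2X/def2-TZVP, and at ωB97M-V/def2-TZVP the ranking is unchanged in 46, reversed in none and lost, as too close, in 11; this pair is part of that count.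

If the pair is a new one of this class, estimate the difference at ωB97M-V/def2-TZVP by the one at M06-2X/def2-TZVP; eight times out of ten the two lie within 0.5 kcal/mol; the lower member stays the lower in 46 of 57 pairs that can be ranked; one reaction energy alone shifts by 1.6 kcal/mol in the median, at least double the 0.3 kcal/mol of a difference; what is measured is the change of level, not the error of either level.

For this pair the rule is off by 0.7 kcal/mol, a miss outside the 0.5 kcal/mol that covers eight pairs in ten; the ranking is the same both times: the 1,3-dioxolan-2-yl member lies lower at M06-2X/def2-TZVP and at ωB97M-V/def2-TZVP.

How often such an estimate holds was counted on some computed cases of the class; for further cases it may hold less often.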